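Let us put on the board what does not change. In both reactions the diazo compound `CC[C:9](C)=[N+:1]=[N-:6]` meets a terminal alkyne, and the first reaction as drawn is `CC[C:9](C)=[N+:1]=[N-:6].FC(F)(F)OC[C:2]#[CH:8]>>CC[C@:9]1(C)[N:1]=[N:6][CH:8]=[C:2]1COC(F)(F)F`. C9 is the diazo carbon, N1 the central nitrogen and N6 the terminal nitrogen. On the alkyne, C8 is the end carbon with its hydrogen and C2 the inner carbon. Two bonds form, C9-C2 and N6-C8, so C9, N1, N6, C8 and C2 close a ring of five atoms. C9-N1 drops to a single bond.

Now the one change. The first alkyne carries a trifluoromethoxy group on its methylene carbon. The second alkyne, `c1cncc(C[C:2]#[CH:8])c1`, carries a 3-pyridyl group at that place, and its product is `CC[C@@:9]1(C)[N:1]=[N:6][CH:8]=[C:2]1Cc1cccnc1`. That methylene carbon is joined to C2. Neither group sits on a reacting atom; each stands one carbon away from C2, and C8 keeps only its hydrogen in both reactions.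

So what do we want to ask? How high is the barrier in each member? What happens at C2, the reacting atom nearest the change, and what happens at C8, at the other end of the alkyne?

A word on conventions first: unless the sentence names something else, read every energy as electronic energy at ωB97M-V/def2-TZVP on geometries from B3LYP-D3(BJ)/def2-SVP in the gas phase and every barrier as measured from the separated molecules. In the calculation, going from the trifluoromethoxy member to the 3-pyridyl member raises the barrier in electronic energy above the separated molecules at ωB97M-V/def2-TZVP//B3LYP-D3(BJ)/def2-SVP in the gas phase by 3.0 kcal/mol, from 9.6 kcal/mol to 12.6 kcal/mol.

Now we go to the transition state of each member, and one more convention comes in here: by bond order is meant the Wiberg bond order in the IAO basis, at B3LYP-D3(BJ)/def2-SVP. We begin with C9-C2, the bond at the carbon next to the methylene. How long is it in each member, and how far has it come? Then we ask the same of N6-C8, at the end carbon. Side by side, the two members are about the same in the C9-C2 distance, the N6-C8 distance, the share of its change in bond order that C9-C2 has made and the share of its change in bond order that N6-C8 has made, all at the transition state. Inside the trifluoromethoxy member, weighing its two new bonds against each other, the calculation finds that C9-C2 and N6-C8 are about equally far along at the transition state of the trifluoromethoxy member.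

And where on the path does the saddle point sit? Here, the transition state is early in both members.

Where does the step end? Both paths finish in the closed ring, with N1-N6 and C2-C8 as its two double bonds. For these two ring closures, the computed result is that the reaction energy in electronic energy between the separate, relaxed molecules of the two sides at ωB97M-V/def2-TZVP//B3LYP-D3(BJ)/def2-SVP in the gas phase for the 3-pyridyl member, -61.5 kcal/mol, is higher than that for the trifluoromethoxy member, -62.9 kcal/mol.

One last pair of barriers remains for the board. The barrier in electronic energy above the separated molecules at B3LYP-D3(BJ)/def2-SVP in the gas phase for the trifluoromethoxy member, 6.2 kcal/mol, is lower than that for the 3-pyridyl member, 9.0 kcal/mol.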